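What does the barrier of this step come to in two kinds of calculation, and what should I allow for on a next step of its kind?

Let's start with what sits at the reacting atoms in `C[C:1](C)=[CH2:4].N/[CH:7]=[N:8]\O>>C[C:1]1(C)[N:8](O)[CH:7](N)[CH2:4]1`: two methyl groups on C1, two hydrogens on C4, an amino group and one hydrogen on C7, and a hydroxyl group on N8. What changes in this step is this: a carbon-carbon bond forms, a carbon-nitrogen bond forms, a carbon-carbon double bond becomes a single bond and a carbon-nitrogen double bond becomes a single bond; the class of this step holds steps that start from two molecules, taken from a public data set and computed anew, that share one pattern of such changes with it. In the steps of one class the same bonds change and the same ones share an atom; the members have at most 10 non-hydrogen atoms.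

Now take the two molecules in turn. One is isobutene, an alkene with its double bond between C1 and C4. The other is an amidoxime, with its double bond between C7 and N8. Its amino nitrogen stands next to C7, and its hydroxyl oxygen stands next to N8.

Next, pair up the atoms. C4-C7 forms, joining the methylene end of the alkene to the carbon of the amidoxime. C1-N8 forms, joining the carbon with the methyl groups to the nitrogen with the hydroxyl group. C1-C4 drops to a single bond, and C7-N8 drops to a single bond. At the saddle point the reacting atoms form a ring of four atoms.

The product is new in one thing, a four-membered ring, which makes it an azetidine. In that ring C1 bears its two methyl groups, C4 is a methylene, C7 bears the amino group, and N8 bears the hydroxyl group.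

Geometries from B3LYP-D3(BJ)/def2-SVP; on them electronic energies in the gas phase, barriers from the separated molecules. The barrier of this step: 64.4 kcal/mol at B3LYP/def2-SVP; 57.2 kcal/mol at B3LYP-D3(BJ)/def2-SVP; the move, -7.2 kcal/mol. Its class, 85 steps computed alike, has a median of -7.2 kcal/mol for that change, with eight of ten from -8.4 kcal/mol to -5.9 kcal/mol: this step lies inside that span. The barrier at B3LYP-D3(BJ)/def2-SVP of a next step computed alike is estimated by its barrier at B3LYP/def2-SVP with the class's median added, give or take 1.3 kcal/mol: it held in eight of ten or more of these steps. If nothing is added, this step's barrier at B3LYP/def2-SVP is 7.2 kcal/mol off the one at B3LYP-D3(BJ)/def2-SVP; the class's median added gives a sum of 57.2 kcal/mol, 0.0 kcal/mol away: within the allowance. This step is one of the 85 steps counted.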